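`[BH3-:8][NH3+:9].C1COC([C:1](C2CC2)=[O:3])O1>>[BH2:8][NH2:9].C1COC([C@@H:1](C2CC2)[OH:3])O1`

`[BH3-:8][NH3+:9].CCC[C:1](C1CC1)=[O:3]>>[BH2:8][NH2:9].CCC[C@@H:1](C1CC1)[OH:3]`

Taken from left to right as drawn, the one reaction is a transfer of two hydrogens from an amine borane to a carbonyl group and so is the other.

One change separates the two structures: the group on C1. The 1,3-dioxolan-2-yl member has a five-membered ring there, three carbons and two oxygens, joined through the carbon between the oxygens. The propyl member has a straight three-carbon chain there, joined through its end carbon.

Left-hand side, both members: the amine borane, drawn with formal charges on B8 and N9, with H8 on B8 and H9 on N9, plus a carbonyl compound whose C1 is double-bonded to O3. Right-hand side, both members: an uncharged molecule of B8 and N9 without H8 and H9, plus an alcohol with the former H8 on C1 and the former H9 on O3.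

New on the right-hand side: H9-O3 and H8-C1. Gone from the left-hand side: H9-N9 and B8-H8. C1-O3 drops to a single bond.

The changed group is bonded straight to C1 on both sides: a carbonyl carbon on the left-hand side, a carbon bearing H8 and O3 on the right-hand side. That puts it on an atom whose bonds change, with its attaching carbon two bonds from O3 and from H8.

For both members the reaction energy is taken between the separate, relaxed molecules of the two sides, right-hand side less left-hand side; only the kind of energy changes; level and medium stay B3LYP-D3(BJ)/def2-SVP and the gas phase; reactants and products keep the structures optimised at B3LYP-D3(BJ)/def2-SVP, where their harmonic frequencies are computed as well; reaction energies are ranked with their signs, the more negative being the lower, and not ranked at 1.0 kcal/mol or less apart; each free energy is that of ideal gases at 1 atm and 298.15 K.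

In electronic energy the 1,3-dioxolan-2-yl member shows a reaction energy of -21.4 kcal/mol, the propyl member one of -14.6 kcal/mol; the difference comes to 6.8 kcal/mol, and the lower value belongs to the 1,3-dioxolan-2-yl member.

The reaction energies in free energy are -19.4 kcal/mol (the 1,3-dioxolan-2-yl member) and -12.8 kcal/mol (the propyl member); the difference comes to 6.6 kcal/mol, and the lower value belongs to the 1,3-dioxolan-2-yl member.

On paper, the propyl member's reaction forwards and the 1,3-dioxolan-2-yl member's backwards add up to an exchange, whose energy is the propyl member's reaction energy less the 1,3-dioxolan-2-yl member's.

As the kind of energy changes, the 1,3-dioxolan-2-yl member's reaction energy shifts by +2.0 kcal/mol, the propyl member's by +1.8 kcal/mol; the difference was +6.8 kcal/mol and becomes +6.6 kcal/mol: a change of 0.2 kcal/mol.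

In this class, where 271 pairs of 249 reactions are counted, the median sizes are 2.0 kcal/mol for the shift of a reaction energy and 0.4 kcal/mol for the change of a difference; in eight pairs out of ten the change stays at 0.8 kcal/mol or less; a lower member is named in electronic energy in 198 pairs; in free energy that member stays lower in 184, gives way in none, and the call is too close in 14; that count includes this pair.

Looking ahead to the next pair of this class, estimate the difference in free energy by the one in electronic energy; eight times out of ten the two lie within 0.8 kcal/mol; the ranking is kept in 184 of 198 ranked pairs; the 0.4 kcal/mol of a difference compares with 2.0 kcal/mol for a reaction energy on its own: at least double; whether the harmonic treatment is right in itself, these counts do not say.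

The rule, applied to this pair, misses by 0.2 kcal/mol, within the 0.8 kcal/mol allowed; the 1,3-dioxolan-2-yl member stays the lower member, in electronic energy and in free energy.

How often such an estimate holds was counted on some computed cases of the class; for further cases it may hold less often.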